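The forecaster's first thought on seeing the two reactants would be that a double bond has to slip into a single bond. Let us put the structures up. We have `C=[CH:2][CH:5]=O` and `C[C:4](N)=[CH2:7]`, and the product is `C=[CH:2][CH2:7][C@:4](C)(N)[CH:5]=O`. In the reactants C2 carries the formyl carbon C5, and C4 bears a methyl group and an amino group and is doubly bonded to the methylene carbon C7. In the product C4 carries the formyl group, and C7 sits between C4 and C2. Between these pictures C4-C5 forms, C7-C2 forms, C5-C2 breaks, and C4-C7 drops to a single bond. The four reacting carbons make a ring of four atoms at the saddle point.

Now the reasoning from the structures alone. The forecaster reasoned that a strong single bond would have to be cleaved while neither new bond would be complete. It argued that both reactants should give up their conjugation, so the barrier should be large. The forecaster thought that the amino group would make C7 a good partner for C2, so C7-C2 should be comparatively short. It reasoned that the formyl carbon would migrate with little polar help, so C5-C2 should be stretched beyond a normal single bond but not very long. The forecaster judged that the product should be the stabler side, and that lost conjugation and the quaternary centre would temper this. It therefore expected a central transition state.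

What do we see at the saddle point? The geometry shows C4-C5 at 1.72 Å and C7-C2 at 1.98 Å and C5-C2 at 1.66 Å at the transition state. For the electronic picture we need a convention: by bond order is meant the Wiberg bond order in the IAO basis, by charge the IAO charge, at B3LYP-D3(BJ)/def2-SVP on the data set's geometries. On the new bond to the formyl carbon: C4-C5 has made 71% of its change in bond order at the transition state. On the other new bond: C7-C2 has made 42% of its change in bond order. On the third bond of the set: C5-C2 has made 31% of its change in bond order. Across the set, on average the three forming and breaking bonds stand at 48% of their change in bond order. The calculation also gives a synchronicity of 0.76 at the transition state, and the former double bond shows a C4-C7 bond order of 1.13 at the transition state.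

How high is it? Before any energy goes on the board, the convention: the level is B3LYP-D3/TZVP in the gas phase and the energies are given in electronic energy, unless something else is named; a barrier is counted from the separate reactants, each as the data set optimised it on its own. The saddle point and the energies, at B3LYP-D3/TZVP, come from the RGD1 data set, which assigned the saddle point to this reaction with a trained classifier and reports no path followed from it at a DFT level; ours, on the data set's geometries, are the bond orders and charges, at B3LYP-D3(BJ)/def2-SVP. The calculation gives a 70.3 kcal/mol barrier in electronic energy at B3LYP-D3/TZVP in the gas phase (above the separate reactants, each as the data set optimised it on its own). For the balance between the two sides it gives a reaction energy of -13.5 kcal/mol in electronic energy at B3LYP-D3/TZVP in the gas phase (between the molecules of the two sides, each as the data set optimised it on its own). For the way back we write a reverse barrier of 83.7 kcal/mol in electronic energy at B3LYP-D3/TZVP in the gas phase (above the product as the data set optimised it on its own).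

We go through the items one by one. On the position of the transition state: the blind forecast that the transition state would be central holds: the transition state is central. On the new bond from the methylene carbon: the blind forecast of 2.20 Å for C7-C2 at the transition state is 0.22 Å longer than the calculated value. On the bond between the formyl carbon and C2: the forecast of 2.10 Å for C5-C2 is 0.44 Å longer than the calculated value. On the height: the blind forecast of 38.0 kcal/mol for the barrier in electronic energy at B3LYP-D3/TZVP in the gas phase (above the separate reactants, each as the data set optimised it on its own) lies 32.3 kcal/mol under the calculated value.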